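`[F:6][C:9][F:7].CC(C)(c1cccc([N+](=O)[O-])c1)[C:3]#[CH:1]`

Two fluorine atoms, F6 and F7, sit on C9 of the carbene `[F:6][C:9][F:7]`, and C9 carries nothing else. The alkyne `[CH:1]#[C:3]C(C)(C)c1cccc([N+](=O)[O-])c1` has one hydrogen on its end carbon C1, while its inner carbon C3 is bonded to a saturated carbon bearing two methyl groups and a phenyl ring, and that ring has a nitro group meta to the point of attachment. The change as drawn is `[F:6][C:9][F:7].CC(C)(c1cccc([N+](=O)[O-])c1)[C:3]#[CH:1]>>CC(C)(c1cccc([N+](=O)[O-])c1)[C:3]1=[CH:1][C@@:9]1([F:6])[F:7]`. The step drawn here, read from left to right, is an addition of a singlet carbene to an alkyne (a cyclopropene forms). The two ends of the triple bond differ, one carrying hydrogen and the other carbon, and C9 becomes bonded to each of them: two bonds form, C9-C1 and C9-C3. C1-C3 is a triple bond in the alkyne and a double bond in the product. The product contains a three-membered ring made of C1, C3 and C9. In that ring C9 has four single bonds, to C1, C3, F6 and F7. C1 and C3 each have two bonded neighbours in the alkyne and three in the product. The hydrogen stays on C1 in the drawing of the product, and the carbon with the two methyl groups and the aryl ring stands directly on C3, at the other end of the ring double bond. All barriers rest on electronic energies from B3LYP-D3(BJ)/def2-SVP; as its zero a barrier has the separated molecules; the structures are the gas-phase ones throughout, and a solvent model is laid on them in single-point calculations. This step's barrier is 3.8 kcal/mol in the gas phase and 4.9 kcal/mol in a conductor-like polarizable continuum model of acetonitrile: the change of medium shifts the barrier by +1.1 kcal/mol. In the class as counted, 101 steps, the median shift of the barrier is +1.3 kcal/mol; eight of ten lie between +0.9 kcal/mol and +1.7 kcal/mol; this step, itself counted, lies within that span. As for a further step of this class, the barrier in the gas phase plus 1.3 kcal/mol serves as the estimate of the one in the conductor-like model of acetonitrile, plus or minus 0.4 kcal/mol (so far does the span reach from its median); the margin tells how well the one medium's barrier can stand in for the other's, nothing on the continuum model's accuracy. With this step's own numbers the rule reads 3.8 kcal/mol plus 1.3 kcal/mol, or 5.1 kcal/mol, while the conductor-like model of acetonitrile gives 4.9 kcal/mol; the two lie 0.2 kcal/mol apart, inside the margin; had nothing been added, 1.1 kcal/mol would lie between the two. With the geometries unchanged, a better level, ωB97M-V/def2-TZVP, gives this step a gas-phase barrier of 10.9 kcal/mol.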